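In `CC(C)(CC#N)[C:8]#[CH:5].C1CO[BH:1]O1>>CC(C)(CC#N)[C:8](=[CH2:5])[B:1]1OCCO1`, the internal alkyne carbon C8 carries a carbon with two methyl groups and a methylene group that ends in the cyano group, while the terminal alkyne carbon C5 carries one hydrogen. The boron atom B1 carries H1 and two oxygen atoms, and these oxygen atoms belong to a five-membered ring closed by two methylene groups. On the product side, B1 stands on C8 and the former H1 stands on C5, and the C8-C5 triple bond of the alkyne is drawn as a double bond. Two bonds form, C8-B1 and C5-H1, and B1-H1 breaks. As drawn, from left to right, this step is a hydroboration of an alkyne by a free monomeric borane, boron and hydrogen adding to one side over four centres.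

The saddle point of this step and the minima on both sides were optimised at B3LYP-D3(BJ)/def2-SVP, and every other level here is a single point on those geometries. How high does this saddle point lie above the separated molecules? What does each of the other levels do to that barrier, and in which direction? What energy separates the two sides of the reaction at each level? Unless the sentence names something else, read every energy as electronic energy at B3LYP-D3(BJ)/def2-SVP in the gas phase and every barrier as measured from the separated molecules.

Three single points stand beside the geometry's own level, and the shifts come first. With only the basis set exchanged, going from B3LYP-D3(BJ)/def2-SVP to B3LYP-D3(BJ)/def2-TZVP//B3LYP-D3(BJ)/def2-SVP, in electronic energy in the gas phase, raises the barrier, counted from the separated molecules, by 6.1 kcal/mol. With that same basis set and another functional, going from B3LYP-D3(BJ)/def2-SVP to PBE0-D3(BJ)/def2-TZVP//B3LYP-D3(BJ)/def2-SVP, in electronic energy in the gas phase, moves the barrier, counted from the separated molecules, by 0.7 kcal/mol: the two values count as about the same. With another functional and another basis set, going from B3LYP-D3(BJ)/def2-SVP to M06-2X/6-31G(d)//B3LYP-D3(BJ)/def2-SVP, in electronic energy in the gas phase, moves the barrier, counted from the separated molecules, by 0.8 kcal/mol: the two values count as about the same.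

The barriers themselves start from the geometry's own level, which gives a barrier that comes to 30.1 kcal/mol above the separated molecules, in electronic energy at B3LYP-D3(BJ)/def2-SVP in the gas phase. The single point with the exchanged basis set gives a barrier that comes to 36.2 kcal/mol above the separated molecules, in electronic energy at B3LYP-D3(BJ)/def2-TZVP//B3LYP-D3(BJ)/def2-SVP in the gas phase. The next level in the sequence yields a barrier that comes to 29.4 kcal/mol above the separated molecules, in electronic energy at PBE0-D3(BJ)/def2-TZVP//B3LYP-D3(BJ)/def2-SVP in the gas phase. The third single point has a barrier that comes to 30.9 kcal/mol above the separated molecules, in electronic energy at M06-2X/6-31G(d)//B3LYP-D3(BJ)/def2-SVP in the gas phase.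

Now the reaction energies, taken in the same sequence of levels. The optimised structures themselves carry a reaction energy of -52.8 kcal/mol between the separate, relaxed molecules of the two sides, in electronic energy at B3LYP-D3(BJ)/def2-SVP in the gas phase. The single point with the exchanged basis set gives a reaction energy of -47.1 kcal/mol between the separate, relaxed molecules of the two sides, in electronic energy at B3LYP-D3(BJ)/def2-TZVP//B3LYP-D3(BJ)/def2-SVP in the gas phase. The next one yields a reaction energy of -52.2 kcal/mol between the separate, relaxed molecules of the two sides, in electronic energy at PBE0-D3(BJ)/def2-TZVP//B3LYP-D3(BJ)/def2-SVP in the gas phase. The third single point has a reaction energy of -51.3 kcal/mol between the separate, relaxed molecules of the two sides, in electronic energy at M06-2X/6-31G(d)//B3LYP-D3(BJ)/def2-SVP in the gas phase.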